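What can be read off before any energy enters? The reaction as drawn is `C=C[O-:3].CC(C)O[C:9](=O)[CH:6]=[CH2:8]>>C=C[O:3][CH2:8]/[CH:6]=[C:9](/[O-])OC(C)C`. O3 carries the negative charge and sits on a vinyl group. C8 is a terminal methylene, double-bonded to C6. C6 is bonded to C9, the carbon of the ester group, and C9 also holds the carbonyl oxygen and the isopropoxy oxygen. One new bond, O3-C8, forms. C8-C6 drops to a single bond, C6-C9 rises to a double bond, the bond from C9 to the carbonyl oxygen drops to a single bond, and the product has its negative charge drawn on that oxygen. As drawn, from left to right, this step is a conjugate addition to an unsaturated carbonyl compound.

How high is the saddle point between these two ends, and is that height one number or several? Before a height can mean anything, its terms have to be fixed: what follows is electronic energy at ωB97M-V/def2-TZVP on geometries from B3LYP-D3(BJ)/ma-def2-SVP (with p functions on hydrogen) in a conductor-like polarizable continuum model of dimethyl sulfoxide wherever nothing else is named, with each barrier counted from the separated molecules; the geometries were optimised in that medium too. On those terms the step has a barrier in electronic energy above the separated molecules at ωB97M-V/def2-TZVP//B3LYP-D3(BJ)/ma-def2-SVP (with p functions on hydrogen) in a conductor-like polarizable continuum model of dimethyl sulfoxide that comes to 5.0 kcal/mol.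

Is that the number to carry away? It is a height on a bare electronic surface, and the sceptic asks next what vibration does to it. With the zero-point term included, the saddle point stands at a barrier in electronic energy with zero-point energy above the separated molecules at ωB97M-V/def2-TZVP//B3LYP-D3(BJ)/ma-def2-SVP (with p functions on hydrogen) in a conductor-like polarizable continuum model of dimethyl sulfoxide that comes to 6.6 kcal/mol.

What about heat? The enthalpy of activation is the difference in enthalpy between the saddle point and the separated molecules. For this step the calculation arrives at a barrier in enthalpy above the separated molecules at ωB97M-V/def2-TZVP//B3LYP-D3(BJ)/ma-def2-SVP (with p functions on hydrogen) in a conductor-like polarizable continuum model of dimethyl sulfoxide that comes to 6.1 kcal/mol.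

Where does the saddle point stand in free energy? Here the step has a barrier in free energy (harmonic, 1 atm) above the separated molecules at ωB97M-V/def2-TZVP//B3LYP-D3(BJ)/ma-def2-SVP (with p functions on hydrogen) in a conductor-like polarizable continuum model of dimethyl sulfoxide that comes to 17.7 kcal/mol. Does that figure depend on how the low vibrational modes are handled? The other treatment yields a barrier in free energy (low modes after Grimme, 1 atm) above the separated molecules at ωB97M-V/def2-TZVP//B3LYP-D3(BJ)/ma-def2-SVP (with p functions on hydrogen) in a conductor-like polarizable continuum model of dimethyl sulfoxide that comes to 18.7 kcal/mol. And which standard state is meant? With the other standard state the step carries a barrier in free energy (harmonic, 1 M) above the separated molecules at ωB97M-V/def2-TZVP//B3LYP-D3(BJ)/ma-def2-SVP (with p functions on hydrogen) in a conductor-like polarizable continuum model of dimethyl sulfoxide that comes to 15.8 kcal/mol. Making both changes at once yields a barrier in free energy (low modes after Grimme, 1 M) above the separated molecules at ωB97M-V/def2-TZVP//B3LYP-D3(BJ)/ma-def2-SVP (with p functions on hydrogen) in a conductor-like polarizable continuum model of dimethyl sulfoxide that comes to 16.8 kcal/mol.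

One question remains about the electronic height itself: what do other levels say on the same geometries? The barrier in electronic energy above the separated molecules in a conductor-like polarizable continuum model of dimethyl sulfoxide, always with the saddle point and the minima on both sides as optimised at B3LYP-D3(BJ)/ma-def2-SVP (with p functions on hydrogen), comes to 5.5 kcal/mol at B3LYP-D3(BJ)/ma-def2-SVP (with p functions on hydrogen), 4.8 kcal/mol at M06-2X/def2-TZVP, 2.6 kcal/mol at PBE0-D3(BJ)/def2-TZVP and 5.0 kcal/mol at ωB97M-V/def2-TZVP.

And where does the step lead? The path has a reaction energy of 5.3 kcal/mol in electronic energy between the minima at the two ends of the path at B3LYP-D3(BJ)/ma-def2-SVP (with p functions on hydrogen) in a conductor-like polarizable continuum model of dimethyl sulfoxide. It also shows a reaction energy of 3.4 kcal/mol in electronic energy between the minima at the two ends of the path at ωB97M-V/def2-TZVP//B3LYP-D3(BJ)/ma-def2-SVP (with p functions on hydrogen) in a conductor-like polarizable continuum model of dimethyl sulfoxide.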